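A: Read the drawing of `C[O:2][C:7](C)(C)[C:9]#[CH:4]` to begin with. C7 carries two methyl groups, the methoxy oxygen O2 and the alkyne carbon C9. C4 is the terminal alkyne carbon and bears one hydrogen.

B: And the product?

A: It is `C[O:2][CH:4]=[C:9]=[C:7](C)C`. O2 now sits on C4, and C9 stands in the middle of two cumulated double bonds. O2-C4 forms and O2-C7 breaks. C9-C4 drops to a double bond, and C7-C9 rises to a double bond.

B: So O2, C7, C9 and C4 are the reacting atoms, and at the saddle point they make a ring of four atoms. What would one say from the structures alone?

A: The forecaster pictured O2 bridging C7 and C4 over C9. It reasoned that such a bridge would leave both partial bonds to oxygen long. The forecaster argued that the two methyl groups should stabilise positive character on C7, so that loss of oxygen there would be assisted. It thought that attachment to the terminal carbon would have no such help. The forecaster concluded that the breaking bond would be further along than the forming one.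

B: And the height?

A: The forecaster expected a barrier beyond ordinary thermal reach, though it thought that the methyl groups and the oxygen lone pair would ease it.

B: Then the geometry. How long are the two bonds to oxygen at the saddle point?

A: The calculation gives O2-C4 at 1.86 Å and O2-C7 at 1.81 Å at the transition state. For the forming bond, the forecast of 2.05 Å for O2-C4 came out 0.19 Å too long. For the breaking bond, the forecast of 2.10 Å for O2-C7 came out 0.29 Å too long.

B: What are the full bonds to hold these against?

A: The calculation gives O2-C7 measuring 1.44 Å in the reactant as the data set optimised it. On the other side it gives O2-C4 measuring 1.38 Å in the product as the data set optimised it.

B: Lengths alone do not say how far each bond has come. What do the bond orders say?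

A: A word on the scheme: charges are IAO charges and bond orders are Wiberg bond orders in the IAO basis, at B3LYP-D3(BJ)/def2-SVP on the data set's geometries. The calculation then gives a bond order of 0.47 for O2-C4 at the transition state and a bond order of 0.56 for O2-C7. On how far each has come: O2-C4 has made 44% of its change in bond order, and O2-C7 has made 41% of its change in bond order.

B: Which of them is further along, then?

A: On that question: the blind forecast that O2-C7 would be further along than O2-C4 at the transition state does not hold: at the transition state, O2-C4 and O2-C7 are about equally far along. The calculation also gives a synchronicity of 0.96 at the transition state.

B: And the carbon skeleton?

A: There the calculation gives a bond order of 2.23 for C9-C4 at the transition state and a bond order of 1.14 for C7-C9.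

B: Which side does the saddle point look like?

A: This is a central transition state.

B: Does positive charge show on C7?

A: The calculation gives a charge of 0.23 e on C7 in the reactant as the data set optimised it. At the saddle point it gives a charge of 0.27 e on C7 at the transition state.

B: Now the energies. What is the convention?

A: It is this: unless something else is named, an energy here is an electronic energy at B97-D3/def2-mSVP in the gas phase, and a barrier is counted from the reactant as the data set optimised it. The energies at B97-D3/def2-mSVP are those of the data set of Grambow, Pattanaik and Green; the set checked that the motion of the imaginary mode fits the bonds that change and reports no path followed down from the saddle point; bond orders, charges and any energy named at B3LYP-D3(BJ)/def2-SVP are ours, on the data set's geometries.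

B: How high is the barrier?

A: The calculation gives a barrier of 54.6 kcal/mol in electronic energy at B97-D3/def2-mSVP in the gas phase (above the reactant as the data set optimised it). On the height: the blind forecast of 42.0 kcal/mol for the barrier in electronic energy at B97-D3/def2-mSVP in the gas phase (above the reactant as the data set optimised it) came out 12.6 kcal/mol too low.

B: How do the two sides compare?

A: The calculation gives a reaction energy of -7.3 kcal/mol in electronic energy at B97-D3/def2-mSVP in the gas phase (between the two sides as the data set optimised them).

B: And the way back?

A: For the back reaction the calculation gives a reverse barrier of 61.9 kcal/mol in electronic energy at B97-D3/def2-mSVP in the gas phase (above the product as the data set optimised it). A second calculation, at the more reliable ωB97M-V/def2-TZVP//B3LYP-D3(BJ)/def2-SVP, gives this step a forward barrier of 62.6 kcal/mol.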